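How high is the barrier of this step, and how far does that number differ from one level to the next?

Let us start with the drawing: `C[CH2:3][OH:9].C[C:1](C)=[N:7]c1ccc(Br)cc1>>C[CH:3]=[O:9].C[CH:1](C)[NH:7]c1ccc(Br)cc1`. On the left, C3 carries a methyl group and the hydrogen H3, and it is bonded to O9, which carries H9. Its partner has C1 with two methyl groups, double-bonded to N7, and N7 bears a benzene ring with a bromine atom para to the nitrogen. As drawn, from left to right, this step is an uncatalysed transfer of two hydrogens from an alcohol to an imine.

Now read the changes off the two sides. H3 moves from C3 to C1, and H9 moves from O9 to N7. So two bonds form, H3-C1 and H9-N7, and two break, H3-C3 and O9-H9. As drawn on the right, C3-O9 rises to a double bond and C1-N7 drops to a single bond.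

The drawing alone gives no energy, so two questions stay open. How high does the saddle point stand above the separate molecules? And how far does that height differ when the level changes while the structures stay as they are?

The saddle point and the minima on both sides were optimised at B3LYP-D3(BJ)/def2-SVP, and each other level below is a single point on those structures. Here the level is B3LYP-D3(BJ)/def2-SVP in the gas phase, energies are told in electronic energy and a barrier is measured from the separated molecules, save where something else is named.

Begin at the geometry's own level. The calculation gives a barrier that comes to 17.6 kcal/mol above the separated molecules, in electronic energy at B3LYP-D3(BJ)/def2-SVP in the gas phase. For the overall change it finds a -8.1 kcal/mol reaction energy between the separate, relaxed molecules of the two sides, in electronic energy at B3LYP-D3(BJ)/def2-SVP in the gas phase.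

Now hold the functional of that level and change the basis set. On the same structures, this single point yields a barrier that comes to 19.8 kcal/mol above the separated molecules, in electronic energy at B3LYP-D3(BJ)/6-31G(d)//B3LYP-D3(BJ)/def2-SVP in the gas phase. Beside it stands a -7.0 kcal/mol reaction energy between the separate, relaxed molecules of the two sides, in electronic energy at B3LYP-D3(BJ)/6-31G(d)//B3LYP-D3(BJ)/def2-SVP in the gas phase. In electronic energy in the gas phase, the change from B3LYP-D3(BJ)/def2-SVP to B3LYP-D3(BJ)/6-31G(d)//B3LYP-D3(BJ)/def2-SVP raises the barrier, counted from the separated molecules, by 2.2 kcal/mol.

Next, return to the original basis set and change the functional. A single point with a second functional returns a barrier that comes to 16.6 kcal/mol above the separated molecules, in electronic energy at PBE0-D3(BJ)/def2-SVP//B3LYP-D3(BJ)/def2-SVP in the gas phase. Its overall change is a -8.2 kcal/mol reaction energy between the separate, relaxed molecules of the two sides, in electronic energy at PBE0-D3(BJ)/def2-SVP//B3LYP-D3(BJ)/def2-SVP in the gas phase.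

A third functional, again on that basis set, returns a barrier that comes to 22.0 kcal/mol above the separated molecules, in electronic energy at ωB97X-D/def2-SVP//B3LYP-D3(BJ)/def2-SVP in the gas phase. For the overall change, the calculation has a -9.0 kcal/mol reaction energy between the separate, relaxed molecules of the two sides, in electronic energy at ωB97X-D/def2-SVP//B3LYP-D3(BJ)/def2-SVP in the gas phase. In electronic energy in the gas phase, the change from B3LYP-D3(BJ)/def2-SVP to ωB97X-D/def2-SVP//B3LYP-D3(BJ)/def2-SVP raises the barrier, counted from the separated molecules, by 4.4 kcal/mol. Outside that comparison, ωB97M-V/def2-TZVP, which benchmarks usually find more accurate, gives this step a barrier of 29.1 kcal/mol on the same geometries.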